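The bonds to be made and broken can be read off the drawn reaction, `O=[C:4]=[CH:7]F.C[C:5]1=[CH:9]C1>>C[C@:5]12C[C@H:9]1[C:4](=O)[C@@H:7]2F`. As drawn, from left to right, this step is a [2+2] cycloaddition of a ketene with an alkene to a cyclobutanone. Two bonds form, C7-C5 and C4-C9, and none breaks as drawn. C7-C4 drops to a single bond, and C9-C5 also drops to a single bond.

The ketene is fluoroketene. Its central carbon, C4, carries the oxygen by a double bond and is doubly bonded on its other side to C7, which bears one fluorine and one hydrogen. The alkene is a cyclopropene with a methyl group on its double bond. Its three-membered ring consists of C5, C9 and one unlabelled methylene carbon that links the two. C5 bears the methyl group and C9 bears one hydrogen, so the two ends of the alkene differ as drawn, as do the two ends of the ketene. The labels pair them crosswise: C7, with its fluorine, is joined to C5, with its methyl group, and the carbonyl carbon C4 is joined to C9, with its hydrogen.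

The product holds a new four-membered ring of C4, C7, C5 and C9, fused to the three-membered ring through the shared C9-C5 bond. C4 is now a ketone carbon within that ring, and C5 is a quaternary carbon. Three stereocentres are drawn with defined configuration, at C5, C9 and C7.

On geometries from B3LYP-D3(BJ)/def2-SVP throughout: electronic energies in the gas phase, with barriers from the complex of the two partners. The two molecules first bind to a complex that lies 5.3 kcal/mol below them at B3LYP-D3(BJ)/def2-SVP; from the separated molecules the saddle point stands at 1.9 kcal/mol: the barriers here count from the complex, where the climb starts. Keep basis-set superposition in mind: with a double-zeta basis, partners that sit close use each other's basis functions, so the complex and the saddle point both come out a few kcal/mol too low relative to the separated molecules. This step's barrier is 7.2 kcal/mol at B3LYP-D3(BJ)/def2-SVP and 9.8 kcal/mol at ωB97M-V/def2-TZVP: it moves by +2.6 kcal/mol. Eight of ten of the 94 steps of its class computed alike show a move between +2.8 kcal/mol and +5.1 kcal/mol, with a median of +3.8 kcal/mol: this step lies under the lower end of that span. The barrier at B3LYP-D3(BJ)/def2-SVP with the class's median added came within 1.3 kcal/mol of the barrier at ωB97M-V/def2-TZVP in eight of ten or more of these steps: allow for as much on a next step of the class. For this step the sum is 11.0 kcal/mol and the barrier at ωB97M-V/def2-TZVP 9.8 kcal/mol: 1.2 kcal/mol apart, within the allowance; the allowance is the longer of the span's two sides, so a step beyond the span's nearer end can still lie within the allowance; with nothing added the two barriers lie 2.6 kcal/mol apart; this step is one of the 94 steps counted.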